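`O=C(C(F)(F)F)[C:3]1=[CH:2][C@@H:6]2O[C@H:1]1[CH:5]=[CH:7]2`

The two bonds that have to break are C6-C2 and C1-C3, in the reaction `O=C(C(F)(F)F)[C:3]1=[CH:2][C@@H:6]2O[C@H:1]1[CH:5]=[CH:7]2>>O=C(C(F)(F)F)[C:3]#[CH:2].o1[cH:6][cH:7][cH:5][cH:1]1`. The step drawn here, read from left to right, is a retro-Diels-Alder loss of an alkyne from a 7-oxanorbornadiene to a furan. The reactant is a bicycle: a six-membered carbocycle spanned by one bridging oxygen atom. That oxygen joins C1 and C6, and each of these two carbons carries one hydrogen. Two carbon bridges also run between them. One consists of C5 and C7, linked by a double bond, with one hydrogen on each. The other consists of C3 and C2, likewise linked by a double bond. C2 carries one hydrogen, and C3 carries a ketone carbonyl group whose carbon bears a trifluoromethyl group. No pair of atoms unbonded in the reactant is bonded on the product side. Loss of C6-C2 and C1-C3 detaches C2 and C3, with the ketone group, from the rest of the bicycle. The product side holds two separate molecules. One is the alkyne, in which C3-C2 rises to a triple bond and C2 is the end of the chain. The other is furan, a five-membered ring of four carbons and one oxygen. In that ring, C6-C7 and C5-C1 each rise to a double bond, and C7-C5 drops to a single bond. One set of geometries, optimised at B3LYP-D3(BJ)/def2-SVP, serves both levels; each reaction energy is taken between the separate, relaxed molecules of the two sides; the comparison is of electronic energies in the gas phase. The reaction energy of this step is 20.6 kcal/mol at B3LYP-D3(BJ)/def2-SVP, 16.0 kcal/mol at B3LYP-D3(BJ)/def2-TZVP; that is a shift of -4.6 kcal/mol. Among the 242 steps counted for this class, the shift has a median of -4.5 kcal/mol, eight of ten from -6.1 kcal/mol to -3.8 kcal/mol; this step is among those counted and lies inside that span. On a further step of the class, take 4.5 kcal/mol off its reaction energy at B3LYP-D3(BJ)/def2-SVP to estimate the one at B3LYP-D3(BJ)/def2-TZVP, give or take 1.6 kcal/mol, as far as that span reaches from the median; it is the shift's spread that the margin measures: how near either level comes to the true value is another matter. Worked on this step, 20.6 kcal/mol less 4.5 kcal/mol makes 16.1 kcal/mol; at B3LYP-D3(BJ)/def2-TZVP the calculation gives 16.0 kcal/mol; the two values lie 0.1 kcal/mol apart, inside the margin.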